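Exam question: for the step `CO/[C:1](=[N:2]\C)[N-:9][N+:8]#[C:4]c1ccncc1>>CO[c:1]1[n:2](C)[c:4](-c2ccncc2)[n:8][n:9]1`, which bonds must be made and broken, what is its barrier in each of two calculations, and what allowance does its class call for on a next step? The step drawn here, read from left to right, is a ring closure of an N-imidoyl nitrile imine to a 4H-1,2,4-triazole. C4-N2 is the one bond to be made, and no bond has to be broken outright. In the drawing, the triple bond C4-N8 becomes a double bond, C1-N2 drops to a single bond, and N9-C1 rises to a double bond. The reactant is an open chain of five atoms running N2, C1, N9, N8, C4, and its two ends are the atoms to be joined. N2 carries a methyl group and C1 a methoxy group. N9 bears the formal negative charge and N8 the formal positive charge. C4 carries a pyridine ring, attached through the carbon opposite the ring nitrogen. In the product, the new bond closes a five-membered ring free of formal charge, in which N2 bears the methyl group, C4 the pyridine ring and C1 the methoxy group. Barriers from the reactant at its lowest located minimum, in electronic energy, in the gas phase, on geometries optimised at B3LYP-D3(BJ)/def2-SVP. This step's barrier is 5.4 kcal/mol at B3LYP-D3(BJ)/def2-SVP and 5.6 kcal/mol at B3LYP-D3(BJ)/def2-TZVP: it moves by +0.2 kcal/mol. The median move among 65 steps of its class computed alike is -0.2 kcal/mol; eight of ten of those steps lie between -0.5 kcal/mol and +0.2 kcal/mol: this step lies at the upper edge of that span. The class's median move, -0.2 kcal/mol, is slight, and the allowance is what counts; for a next step computed alike expect the barrier at B3LYP-D3(BJ)/def2-TZVP within 0.4 kcal/mol of its barrier at B3LYP-D3(BJ)/def2-SVP plus the class's median: in the class itself that held for eight of ten or more of the steps. Taken as it is, this step's barrier at B3LYP-D3(BJ)/def2-SVP misses the one at B3LYP-D3(BJ)/def2-TZVP by 0.2 kcal/mol; the sum with the median is 5.2 kcal/mol, 0.4 kcal/mol the distance left: within the allowance; for this one step adding the median widens the miss. This step is one of the 65 steps counted.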